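`O=[N+]([O-])c1cccc([C:8]#[N+:9][O-:1])c1.C[C:2]#[CH:6]`

This discussion centres on a ring of five atoms, C8, N9, O1, C2 and C6, three of them from one reactant and two from the other. The reaction as drawn is `O=[N+]([O-])c1cccc([C:8]#[N+:9][O-:1])c1.C[C:2]#[CH:6]>>C[c:2]1[o:1][n:9][c:8](-c2cccc([N+](=O)[O-])c2)[cH:6]1`. The step drawn here, read from left to right, is a 1,3-dipolar cycloaddition of a nitrile oxide to an alkyne.

The reactant `O=[N+]([O-])c1cccc([C:8]#[N+:9][O-:1])c1` supplies the chain C8, N9, O1. C8 is joined to N9 by a triple bond, and N9 carries a formal positive charge and is singly bonded to O1, which carries a formal negative charge. C8 also bears a phenyl ring with a nitro group in the meta position. The reactant `[CH:6]#[C:2]C` supplies C2 and C6, joined by a triple bond; C2 bears the methyl group and C6 a hydrogen. Two bonds form, C8-C6 and O1-C2, and these close the ring. In the product `C[c:2]1[cH:6][c:8](-c2cccc([N+](=O)[O-])c2)[n:9][o:1]1` the ring runs O1, N9, C8, C6, C2 and back to O1, so the aryl group stands on C8 next to N9, the methyl group stands on C2 next to O1, and the hydrogen stays on C6 between them. The drawing fixes which atoms end up joined. It leaves open where on the path the transition state lies, how high it stands, and in what order the two new bonds change.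

The numbers need a common footing. What follows is electronic energy at B3LYP-D3(BJ)/def2-SVP in the gas phase, with each barrier counted from the complex of the two partners, wherever nothing else is named. By bond order is meant the Wiberg bond order in the IAO basis, by charge the IAO charge.

Where on the path does the transition state lie? The transition state comes at 21% of the stretch of the path in which the bonds change. The pairs to watch there are C8 with C6 and O1 with C2. 21% of the way along the stretch of the path in which the bonds change, the electronic energy at B3LYP-D3(BJ)/def2-SVP in the gas phase lies 17.0 kcal/mol above the complex of the two partners; C8-C6 measures 2.22 Å (bond order 0.26), O1-C2 measures 2.43 Å (0.16). The calculation assigns the step a barrier that comes to 17.0 kcal/mol above the complex of the two partners, in electronic energy at B3LYP-D3(BJ)/def2-SVP in the gas phase. Beside it stands a barrier that comes to 19.0 kcal/mol above the complex of the two partners, in electronic energy at ωB97M-V/def2-TZVP//B3LYP-D3(BJ)/def2-SVP in the gas phase.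

How far have the two forming bonds come at the transition state, taken as a pair? The two forming bonds have made 18% of their change in bond order at the transition state, on average: by that measure (under 40% early, over 60% late) it is early; where it lies on the way, in per cent of the stretch, is another measure.

Do C8-C6 and O1-C2 change together or one after the other? Along the path C8-C6 changes before O1-C2. C8-C6 is half changed at 42% of the stretch of the path in which the bonds change, and O1-C2 is half changed at 58% of that stretch. The path runs in one stage.

C8 with C6 and O1 with C2 remain the pairs to read at the next point on the path. 49% of the way along the stretch of the path in which the bonds change, the electronic energy at B3LYP-D3(BJ)/def2-SVP in the gas phase lies 2.2 kcal/mol above the complex of the two partners; C8-C6 measures 1.85 Å (bond order 0.73), O1-C2 measures 2.17 Å (0.46). At 49% of that stretch the path is not yet at its end: the energy there lies 78.9 kcal/mol above the minimum at the product end of the path. The calculation gives a reaction energy of -76.7 kcal/mol between the minima at the two ends of the path, in electronic energy at B3LYP-D3(BJ)/def2-SVP in the gas phase.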